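`C/[N+:5]([O-:7])=[CH:4]/C1CC1.FC(F)(F)C[C:8]#[CH:3]>>C[N:5]1[O:7][CH:3]=[C:8](CC(F)(F)F)[C@H:4]1C1CC1`

`C=C/[CH:4]=[N+:5](/C)[O-:7].FC(F)(F)C[C:8]#[CH:3]>>C=C[C@@H:4]1[N:5](C)[O:7][CH:3]=[C:8]1CC(F)(F)F`

Each of the two reactions drawn here, read from left to right, is a 1,3-dipolar cycloaddition of a nitrone to an alkyne.

Both the cyclopropyl member and the vinyl member use the same alkyne: a terminal one, with a hydrogen on C3 and a trifluoroethyl group on C8. Both also use a nitrone with the same reacting end, where C4 is double-bonded to N5, N5 carries a methyl group and a positive charge, and O7 on N5 carries the negative charge. The bond changes are the same in the two reactions. Two bonds form: C4-C8 and O7-C3. The C4-N5 double bond drops to a single bond, and the C8-C3 triple bond ends up as a double bond. No atom leaves, so each product holds every atom of its two starting molecules. The one change sits on C4, an atom that gains a bond: the cyclopropyl member has a three-membered carbon ring there, joined through one of its carbons, and the vinyl member has a vinyl group, with its own carbon-carbon double bond. Each product is a neutral five-membered ring of C4, N5, O7, C3 and C8, with a double bond between C3 and C8, and with the changed group and a hydrogen on C4.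

Both members' barriers are counted from the separated molecules; every barrier below is an electronic energy at B3LYP-D3(BJ)/def2-SVP; the geometries come from the gas phase for both media; no lower barrier is named where the two lie within 1.0 kcal/mol.

In the gas phase one finds a barrier of 6.4 kcal/mol for the cyclopropyl member and of 8.2 kcal/mol for the vinyl member; the cyclopropyl member's is the lower by 1.8 kcal/mol.

For the cyclopropyl member the barrier in a conductor-like polarizable continuum model of acetonitrile is 11.9 kcal/mol, for the vinyl member it is 13.3 kcal/mol; between the two lies a gap of 1.4 kcal/mol, the cyclopropyl member being the lower.

The change from the gas phase to the conductor-like model of acetonitrile moves the cyclopropyl member's barrier by +5.5 kcal/mol and the vinyl member's by +5.1 kcal/mol; the gap, the vinyl member's barrier less the cyclopropyl member's, goes from +1.8 kcal/mol to +1.4 kcal/mol: a move of 0.4 kcal/mol.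

For the 334 pairs counted in this class, which 339 reactions make up, barriers move by 4.0 kcal/mol in the median, gaps by 0.4 kcal/mol, each taken without its sign; in eight of ten pairs the gap moves by 0.8 kcal/mol at most; among the 224 pairs with a called gap in the gas phase the order is the same in the conductor-like model of acetonitrile for 197, the other way round for 1 and too close to call for 26; this pair is one of those counted.

When a further pair of the class is taken up, the estimate of the gap in the conductor-like model of acetonitrile is the gap in the gas phase, to within 0.8 kcal/mol in eight cases of ten; a single barrier is another matter: its median move, 4.0 kcal/mol, is at least twice the gap's, 0.4 kcal/mol; these numbers leave aside how near the continuum model comes to the truth.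

This pair's own move of the gap, 0.4 kcal/mol, lies within the 0.8 kcal/mol that covers eight cases of ten; the cyclopropyl member has the lower barrier in the gas phase and in the conductor-like model of acetonitrile alike: the order holds.

How often such an estimate holds was counted on some computed cases of the class; for further cases it may hold less often.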